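What can be read off the drawing before any number is asked for? The reactant `CN[C-:8]=[O+:7][CH2:5]O` holds a three-atom chain C8, O7, C5. C8 carries a formal negative charge and, on its other side, the nitrogen of a methylamino group. O7 carries a formal positive charge and sits between the two carbons. C5 is a methylene group that also bears a hydroxyl group. The product `CN[C:8](=[O:7])[CH2:5]O` has the same atoms, with C5 now attached to C8 and O7 bound to C8 alone.

So the bookkeeping is brief. O7-C5 breaks, and C8-C5 forms. The methylene carbon exchanges one neighbour for the atom next to it, and the three reacting atoms close a ring of three at the saddle point. No formal charges remain in the product as drawn.

What has to be known next? How far apart does C5 stand from each of its two partners at the saddle point? The calculation gives 1.92 Å for O7-C5 and 1.99 Å for C8-C5 at the transition state. For scale, it gives an O7-C5 distance of 1.49 Å in the reactant as the data set optimised it and a C8-C5 distance of 1.54 Å in the product as the data set optimised it.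

Distances alone do not say how much bonding is left. A definition is needed here: by bond order is meant the Wiberg bond order in the IAO basis, by charge the IAO charge, at B3LYP-D3(BJ)/def2-SVP on the data set's geometries. On that measure the calculation finds an O7-C5 bond order of 0.36 at the transition state and a C8-C5 bond order of 0.42. As shares of the whole change, O7-C5 stands at 64% of its change in bond order, and C8-C5 stands at 44% of its change in bond order. Does this picture lean toward one side? By the calculation, on average the two forming and breaking bonds stand at 54% of their change in bond order, and the saddle point is central.

What of the bond that stays, between C8 and O7? The calculation assigns it a C8-O7 bond order of 1.44 at the transition state.

Do the formal charges of the drawing show up in the computed ones? For the reactant the calculation gives -0.05 e on C8 in the reactant as the data set optimised it and -0.34 e on O7. At the saddle point it gives 0.04 e on C8 at the transition state and -0.48 e on O7.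

Is the stationary point a true saddle point? The calculation finds a single imaginary frequency of 666i cm-1.

Only now the energies, and a convention is required for them: unless something else is named, an energy here is an enthalpy at B97-D3/def2-mSVP in the gas phase, and a barrier is counted from the reactant as the data set optimised it. The saddle point and the energies at B97-D3/def2-mSVP come from the data set of Grambow, Pattanaik and Green, which checked that the motion of the imaginary mode fits the bonds that change and reports no path followed down from the saddle point; ours, on the data set's geometries, are the bond orders, the charges and any energy named at B3LYP-D3(BJ)/def2-SVP. The data set lists this step in the opposite direction: the side told here as the reactant is the one that it lists as the product, and the barrier told here is counted from the data set's own energies of the saddle point and of that side.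

How high is the climb? The calculation gives a 42.7 kcal/mol barrier in enthalpy at B97-D3/def2-mSVP in the gas phase (above the reactant as the data set optimised it). How do the two sides compare? The calculation gives a -44.9 kcal/mol reaction energy in enthalpy at B97-D3/def2-mSVP in the gas phase (between the two sides as the data set optimised them). And the way back? For that the calculation gives an 87.6 kcal/mol reverse barrier in enthalpy at B97-D3/def2-mSVP in the gas phase (above the product as the data set optimised it).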